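`c1cc([C:4]#[N+:5][S-:8])ccc1C1CC1.Cl[C:9]#[CH:3]`

The bonds to be made are C4-C9 and S8-C3, in the step `c1cc([C:4]#[N+:5][S-:8])ccc1C1CC1.Cl[C:9]#[CH:3]>>Cl[c:9]1[c:4](-c2ccc(C3CC3)cc2)[n:5][s:8][cH:3]1`. On the left, C4 is triply bonded to N5, which carries the positive formal charge and holds S8 with the negative one; C4 also bears the aryl ring with its cyclopropyl group. In the second molecule, C9 carries chlorine, C3 carries hydrogen, and the two are joined by a triple bond. On the right, S8, N5, C4, C9 and C3 form a five-membered ring, with chlorine on C9 and the aryl ring on C4. C4-N5 and C9-C3, triple bonds on the left, are ring bonds on the right. The step drawn here, read from left to right, is a 1,3-dipolar cycloaddition of a nitrile sulfide to an alkyne.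

How high is the barrier to this step, and how far does its height depend on the level of theory? The saddle point and the minima on both sides were optimised at B3LYP-D3(BJ)/def2-SVP, and each other level here is a single point on those structures. Energies are given in electronic energy at B3LYP-D3(BJ)/def2-SVP in the gas phase, unless something else is named, and a barrier is counted from the separated molecules. What height does the geometry's own level give? The calculation finds an 8.6 kcal/mol barrier in electronic energy above the separated molecules at B3LYP-D3(BJ)/def2-SVP in the gas phase.

What do the two other levels give for this saddle point? One single point yields a 10.3 kcal/mol barrier in electronic energy above the separated molecules at PBE0-D3(BJ)/def2-TZVP//B3LYP-D3(BJ)/def2-SVP in the gas phase. The remaining single point yields a 12.6 kcal/mol barrier in electronic energy above the separated molecules at ωB97X-D/def2-SVP//B3LYP-D3(BJ)/def2-SVP in the gas phase.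

And how do the two ends of the step stand to each other? Computed on the optimised minima, the step has a reaction energy in electronic energy between the separate, relaxed molecules of the two sides at B3LYP-D3(BJ)/def2-SVP in the gas phase that comes to -83.0 kcal/mol. Next comes a reaction energy in electronic energy between the separate, relaxed molecules of the two sides at PBE0-D3(BJ)/def2-TZVP//B3LYP-D3(BJ)/def2-SVP in the gas phase that comes to -92.2 kcal/mol. The remaining level yields a reaction energy in electronic energy between the separate, relaxed molecules of the two sides at ωB97X-D/def2-SVP//B3LYP-D3(BJ)/def2-SVP in the gas phase that comes to -88.7 kcal/mol.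

How far does each single point stand from the barrier of the geometry's own level? Going from B3LYP-D3(BJ)/def2-SVP to PBE0-D3(BJ)/def2-TZVP//B3LYP-D3(BJ)/def2-SVP, in electronic energy in the gas phase, raises the barrier, counted from the separated molecules, by 1.8 kcal/mol. For the remaining level, going from B3LYP-D3(BJ)/def2-SVP to ωB97X-D/def2-SVP//B3LYP-D3(BJ)/def2-SVP, in electronic energy in the gas phase, raises the barrier, counted from the separated molecules, by 4.1 kcal/mol.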